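`O=[S@@:4]1[O:1][CH2:5][CH:9]=[CH:8][C@H:2]1c1ccoc1>>O=[S:4]=[O:1].c1cc(/[CH:2]=[CH:8]/[CH:9]=[CH2:5])co1`

`COC[C@@H:2]1[CH:8]=[CH:9][CH2:5][O:1][S@:4]1=O>>COC/[CH:2]=[CH:8]/[CH:9]=[CH2:5].O=[S:4]=[O:1]`

Each of the two reactions drawn here, read from left to right, is a retro-hetero-Diels-Alder loss of sulfur dioxide from a sultine to a diene.

The single change between the two structures stands on C2: the 3-furyl member carries there a furan ring, joined through the ring carbon that is not next to the ring oxygen, and the methoxymethyl member carries a methylene linked through an oxygen to a methyl group. The rest of the drawing is the same in both. Each reactant is a six-membered ring of S4, O1, C5, C9, C8 and C2, in which S4 also bears an oxygen outside the ring and C8 and C9 are joined by a double bond. Two bonds break in both reactions: C2-S4 and C5-O1. In the same step, C2-C8 rises to a double bond, C9-C5 rises to a double bond, C8-C9 drops to a single bond and O1-S4 rises to a double bond. The changed group stands directly on a reacting atom: C2 is one end of C2-S4, a bond that breaks. The products of each reaction are sulfur dioxide, built from S4, O1 and the oxygen outside the ring, and a diene with the chain C2, C8, C9, C5, its C2-C8 double bond drawn trans, the changed group on C2 and a terminal methylene at C5.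

A barrier means, for both members, the height above the reactant at its lowest located minimum; every barrier below is an electronic energy in the gas phase; the energies at both levels rest on the geometries optimised at B3LYP-D3(BJ)/def2-SVP; gaps of 1.0 kcal/mol or less are left uncalled. At B3LYP-D3(BJ)/def2-SVP the calculation gives 17.6 kcal/mol for the 3-furyl member and 20.7 kcal/mol for the methoxymethyl member; the 3-furyl member's is the lower by 3.1 kcal/mol. The 3-furyl member comes to a barrier of 25.4 kcal/mol at ωB97M-V/def2-TZVP, the methoxymethyl member to one of 25.9 kcal/mol; the gap, 0.5 kcal/mol, is too close to call. The barriers move by +7.8 kcal/mol for the 3-furyl member and by +5.2 kcal/mol for the methoxymethyl member between B3LYP-D3(BJ)/def2-SVP and ωB97M-V/def2-TZVP; the gap between the two, counted as the methoxymethyl member's barrier less the 3-furyl member's, changes from +3.1 kcal/mol to +0.5 kcal/mol, by 2.6 kcal/mol. Over 240 counted pairs, made of 221 reactions of this class, 5.6 kcal/mol is the median size of a barrier's move and 0.4 kcal/mol that of a gap's; eight of ten gaps move by 1.2 kcal/mol or less; 117 of the pairs have a gap that is called at B3LYP-D3(BJ)/def2-SVP: at ωB97M-V/def2-TZVP the order is kept in 87 of these, turned round in 1 and too close to call in 29; this pair is among those counted. For a further pair of this class, take the gap at B3LYP-D3(BJ)/def2-SVP as the estimate of the gap at ωB97M-V/def2-TZVP, usually to within 1.2 kcal/mol; the barriers themselves move at least twice as far: 5.6 kcal/mol in the median against 0.4 kcal/mol; what is counted is how the change of level carries through a pair, not the error of either level. The gap of this pair moves by 2.6 kcal/mol, which lies beyond the 1.2 kcal/mol of eight in ten; the order of the two is called at B3LYP-D3(BJ)/def2-SVP and too close to call at ωB97M-V/def2-TZVP.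

How often such an estimate holds was counted on some computed cases of the class; for further cases it may hold less often.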